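In `CC(=O)[CH:4]=[N+:9]=[N-:6].COC[C:5]#[N:8]>>COC[C:5]1=[N:8][N:6]=[N:9][C@@H:4]1C(C)=O` I have to make C4-C5 and N6-N8. Those are the two bonds that form. As drawn, nothing breaks outright. C4-N9 drops to a single bond. C5-N8 goes from a triple bond to a double bond. C4, C5, N8, N6 and N9 close a ring of five atoms.

Now the one change. The acetyl member starts from `CC(=O)[CH:4]=[N+:9]=[N-:6]`, with the acetyl group on C4. The hydrogen member starts from `[CH2:4]=[N+:9]=[N-:6]`, with a hydrogen in that place. The partner in both is `COCC#N`. Everything else is identical. The group sits directly on C4, an atom that gains a bond.

That gives me three questions. How high is the barrier in each member? How far has each new bond come at the transition state? What charge sits on C4 there?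

I take the barrier now. Unless something else is named, an energy here is an electronic energy at ωB97M-V/def2-TZVP on geometries from B3LYP-D3(BJ)/def2-SVP in the gas phase and a barrier is counted from the separated molecules. For this pair, from the hydrogen member to the acetyl member the barrier in electronic energy above the separated molecules at ωB97M-V/def2-TZVP//B3LYP-D3(BJ)/def2-SVP in the gas phase goes up by 5.4 kcal/mol, from 18.0 kcal/mol to 23.4 kcal/mol.

I have the size of the effect. Now I go inside each transition state. In the hydrogen member the reacting atoms form a ring of five atoms. In the acetyl member they form a ring of five atoms too, and the carbonyl group on C4 is s-trans.

I fix my terms. The bond orders are of Wiberg's kind, in the IAO basis and the charges are IAO charges, at B3LYP-D3(BJ)/def2-SVP. I commit to an order of inspection: the bond on C4, then the other new bond, then the charges.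

I start with C4-C5. The group sits on one of its ends. I ask how far this bond has come, and what charges sit on C5 and N8. The two members are about the same in the share of its change in bond order that C4-C5 has made, the charge on C5 and the charge on N8, all at the transition state.

Next is N6-N8. How far has it come? The share of its change in bond order that N6-N8 has made at the transition state of the hydrogen member, 24%, is smaller than that at the transition state of the acetyl member, 31%.

Back to C4 itself, the atom that carries the change. The charge on C4 at the transition state of the hydrogen member, -0.28 e, is more negative than that at the transition state of the acetyl member, -0.17 e. Then the nitrogen at the other end of the diazo unit. The optimised structures have N6 with a charge of -0.01 e at the transition state of the hydrogen member and N6 with a charge of 0.01 e at the transition state of the acetyl member.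

Where do these saddle points sit on the path? The transition state is early in both members.

Where does the step end? The reaction energy in electronic energy between the separate, relaxed molecules of the two sides at ωB97M-V/def2-TZVP//B3LYP-D3(BJ)/def2-SVP in the gas phase for the acetyl member, -9.4 kcal/mol, is higher than that for the hydrogen member, -17.0 kcal/mol.

One final look at the barriers. The barrier in electronic energy above the separated molecules at B3LYP-D3(BJ)/def2-SVP in the gas phase for the hydrogen member, 14.1 kcal/mol, is lower than that for the acetyl member, 19.1 kcal/mol.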